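`C[C:2](Cl)=[C:8]=O.CC[C:6](C)=[C:3]=O`

Look at the drawing before you think about anything else. One molecule has a methyl group and a chlorine on C2, and C2 is double-bonded to C8, which carries the oxygen. The other has an ethyl group and a methyl group on C6, and C6 is double-bonded to C3, which again carries an oxygen. So C2 and C6 each carry two groups beside their double bond. The reaction, as drawn, runs `C[C:2](Cl)=[C:8]=O.CC[C:6](C)=[C:3]=O>>CC[C@:6]1(C)[C:8](=O)[C@@:2](C)(Cl)[C:3]1=O`. The step drawn here, read from left to right, is a [2+2] cycloaddition of two ketenes to a cyclobutane-1,3-dione.

Which bonds have to change? Read the labels across the arrow. C2-C3 forms and C8-C6 forms, and each of these new bonds joins the substituted end of one ketene to the oxygen-bearing carbon of the other. C2-C8 drops to a single bond, and C6-C3 drops to a single bond. The product has a four-membered ring with two carbonyl groups across from each other. In that ring C2 keeps its methyl group and its chlorine, and C6 keeps its ethyl group and its methyl group.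

Now suppose you had only these drawings. What would you guess? The forecaster reasoned that each ketene would offer a nucleophilic alpha carbon and an electrophilic central carbon. The forecaster expected the chlorine to make C8 the more electrophilic central carbon and to dampen the nucleophilicity of C2. Two alkyl groups should make C6 the more nucleophilic alpha carbon. The forecaster concluded that C6 would reach for C8 and that C8-C6 would change before C2-C3. On this picture C2-C3 would be the less favorable polar match. The forecaster argued that this bond would close only as the ring snapped shut. It reasoned that the path would run in two stages under one barrier. The forecaster thought the matched polarity would lower the barrier and guessed a value for it. It also expected a central transition state.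

Now to the calculation, and you need its terms in hand. Unless something else is named, an energy here is an electronic energy at B3LYP-D3(BJ)/def2-SVP in the gas phase, and a barrier is counted from the complex of the two partners. The charges are IAO charges and the bond orders are of Wiberg's kind, in the IAO basis.

Start at the head of the stretch in which the bonds change, and keep your eye on two distances, C2-C3 and C8-C6. 1% into the stretch of the path in which the bonds change, the electronic energy at B3LYP-D3(BJ)/def2-SVP in the gas phase stands at 13.7 kcal/mol above the complex of the two partners; C2-C3 is 2.44 Å long (bond order 0.10), C8-C6 is 3.09 Å long (0.00).

Where does the transition state lie? The transition state comes at 21% of the stretch of the path in which the bonds change. And how high is it? The climb comes out as a barrier of 22.6 kcal/mol in electronic energy above the complex of the two partners at B3LYP-D3(BJ)/def2-SVP in the gas phase. Beside it stands a barrier of 25.7 kcal/mol in electronic energy above the complex of the two partners at ωB97M-V/def2-TZVP//B3LYP-D3(BJ)/def2-SVP in the gas phase. On the height, the blind forecast of 24.0 kcal/mol for the barrier in electronic energy above the complex of the two partners at B3LYP-D3(BJ)/def2-SVP in the gas phase was 1.4 kcal/mol too high, which counts as a hit.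

Now compare the two new bonds at that saddle. At the transition state, C8-C6 is less advanced than C2-C3. As for the position of the saddle, the blind forecast that the transition state would be central does not hold: judged by how far the bond changes have come, the transition state is early.

Do the two bonds change together or one after the other? Follow each one along the stretch. C2-C3 reaches half of its change at 19% of the stretch of the path in which the bonds change, and C8-C6 reaches half of its change at 66% of that stretch. The blind forecast that C8-C6 would change before C2-C3 along the path does not hold: along the path C2-C3 changes before C8-C6. Now the shape of the path: the forecast that the path would run in two stages does not hold: along the path the bonds change in one stage.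

Move on past the saddle and read the same two distances again, with the energy that goes with them. 74% into the stretch of the path in which the bonds change, the electronic energy at B3LYP-D3(BJ)/def2-SVP in the gas phase stands at 7.6 kcal/mol above the complex of the two partners; C2-C3 is 1.54 Å long (bond order 0.90), C8-C6 is 2.07 Å long (0.54). At 74% of that stretch the path is not yet at its end: the energy there lies 37.2 kcal/mol above the minimum at the product end of the path. The calculation gives a reaction energy of -29.6 kcal/mol in electronic energy between the minima at the two ends of the path at B3LYP-D3(BJ)/def2-SVP in the gas phase.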